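Let us start with what is drawn on the board, `c1ccc(/[CH:7]=[CH:6]/[CH2:5][O:1][CH:3]=[CH2:4])nc1`. O1 carries a vinyl group, C3 and C4, on one side and an allyl chain, C5, C6 and C7, on the other. The far end of that chain, C7, bears a pyridyl ring, attached at the ring carbon next to nitrogen. So the pyridyl ring stands directly beside the double bond of the allyl part.

Now we follow the bonds round. C4-C7 forms, and O1-C5 breaks. C3-O1 rises to a double bond, and so does C5-C6. C4-C3 drops to a single bond, and so does C6-C7. What we end with is the aldehyde `c1ccc([C@H:7]([CH2:4][CH:3]=[O:1])[CH:6]=[CH2:5])nc1`, where C7 has four single bonds and still holds the pyridyl ring. The reacting atoms form a ring of six atoms at the saddle point, and its shape here is the boat.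

What would one say from the structures alone? The forecaster reasoned that the pyridyl ring stabilises the reactant through its conjugation with the neighbouring double bond, and that part of this would be given up as C7 becomes tetrahedral. It thought that the same ring could spread out whatever character develops at C7 on the way, which should ease the climb. The forecaster judged that the boat would cost something beyond the chair, through eclipsing and poorer overlap. On the energy of reaction, the forecaster argued that a strong carbonyl group is won, and that the lost conjugation should take away part of that gain.

Before any energy goes on the board, our convention: the level is ωB97M-V/def2-TZVP//B3LYP-D3(BJ)/def2-SVP in the gas phase and the energies are given in electronic energy, unless something else is named; a barrier is counted from the reactant at its lowest located minimum. For the climb to this boat saddle point the calculation gives a 39.2 kcal/mol barrier in electronic energy above the reactant at its lowest located minimum at ωB97M-V/def2-TZVP//B3LYP-D3(BJ)/def2-SVP in the gas phase. The blind forecast of 30.5 kcal/mol for the barrier in electronic energy above the reactant at its lowest located minimum at ωB97M-V/def2-TZVP//B3LYP-D3(BJ)/def2-SVP in the gas phase came out 8.7 kcal/mol too low. Across the whole step we get a reaction energy of -12.5 kcal/mol in electronic energy between the separate, relaxed molecules of the two sides at ωB97M-V/def2-TZVP//B3LYP-D3(BJ)/def2-SVP in the gas phase. On that quantity, the blind forecast of -14.0 kcal/mol for the reaction energy in electronic energy between the separate, relaxed molecules of the two sides at ωB97M-V/def2-TZVP//B3LYP-D3(BJ)/def2-SVP in the gas phase came out 1.5 kcal/mol too low, which counts as a hit.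

There is another starting point for the count. Followed back along the path, the same saddle point stands as a 37.0 kcal/mol barrier in electronic energy above the minimum at the reactant end of the path at ωB97M-V/def2-TZVP//B3LYP-D3(BJ)/def2-SVP in the gas phase.

Then we keep the geometries and change the level. Side by side, with the saddle point and the minima on both sides kept as optimised at B3LYP-D3(BJ)/def2-SVP, the barrier in electronic energy above the reactant at its lowest located minimum in the gas phase comes to 33.0 kcal/mol at B3LYP-D3(BJ)/def2-SVP, 41.4 kcal/mol at M06-2X/6-31G(d), 37.5 kcal/mol at ωB97X-D/6-311+G(d,p), 40.9 kcal/mol at ωB97X-D/def2-SVP and 39.2 kcal/mol at ωB97M-V/def2-TZVP. We can also write each against the geometry's own level. Set against B3LYP-D3(BJ)/def2-SVP, M06-2X/6-31G(d)//B3LYP-D3(BJ)/def2-SVP raises the barrier, counted from the reactant at its lowest located minimum, by 8.4 kcal/mol, both in electronic energy in the gas phase. Set against B3LYP-D3(BJ)/def2-SVP, ωB97X-D/def2-SVP//B3LYP-D3(BJ)/def2-SVP raises the barrier, counted from the reactant at its lowest located minimum, by 7.9 kcal/mol, both in electronic energy in the gas phase. And for the remaining one, set against B3LYP-D3(BJ)/def2-SVP, ωB97X-D/6-311+G(d,p)//B3LYP-D3(BJ)/def2-SVP raises the barrier, counted from the reactant at its lowest located minimum, by 4.5 kcal/mol, both in electronic energy in the gas phase.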